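`C[O:2][C:3][CH2:7]c1cccc(C(F)(F)F)c1`

A methoxy group sits on C3 of the reactant `C[O:2][C:3][CH2:7]c1cccc(C(F)(F)F)c1`, attached through O2, and C3 is the carbene carbon: it has exactly two neighbours, O2 and C7, and carries no hydrogen. Next to it stands C7, a methylene carbon with two hydrogens, one of them H7, and a phenyl ring as its further substituent. That ring bears a trifluoromethyl group in the meta position relative to the ring carbon bonded to C7, and the ring and this group appear unchanged in the product. The methoxy group likewise keeps its methyl carbon on O2 throughout. In the product `C[O:2]/[CH:3]=[CH:7]/c1cccc(C(F)(F)F)c1`, C3 has three neighbours, O2, C7 and the former H7, and C7 has three as well: C3, the ring carbon and its remaining hydrogen. The double bond between C3 and C7 is drawn with the methoxy group and the aryl ring trans to each other, and each end of it bears one hydrogen. The step drawn here, read from left to right, is a 1,2-shift of hydrogen in a singlet carbene. Both structures contain the same atoms and neither bears a formal charge, so one neutral molecule turns into one isomer. Four named atoms take part: O2, C3, C7 and H7. H7 starts on C7 and ends on C3. The H7-C3 bond forms at the carbene carbon, the atom that bears the methoxy group. The H7-C7 bond breaks at the methylene carbon, the atom that bears the aryl ring. C7-C3, drawn single in the reactant, rises to a double bond in the product. O2 stays bonded to C3 on both sides of the arrow, and the bond between them is drawn single in each structure. The groups at the reacting atoms therefore divide by position: the oxygen substituent stands on the atom that receives H7, and the aryl substituent stands on the atom that gives it up. How far a bond has come means the share that it has made of its change in Wiberg bond order between the path's two ends; energies are electronic, at B3LYP-D3(BJ)/def2-SVP, in the gas phase, counted from the minimum at the reactant end of the path. The step has a barrier of 18.7 kcal/mol and a reaction energy of -55.2 kcal/mol. The saddle point in numbers: H7-C3 1.32 Å (bond order 0.45) and H7-C7 1.33 Å (bond order 0.45). On the mean the two forming and breaking bonds have come 49% of their way at the saddle point; the 74 steps of its class computed alike show a median of 48%, eight of ten between 38% and 52%: this step lies inside that span. Halved at the median of their reaction energies, -53.6 kcal/mol, these steps show a median of 44% at the saddle points of the more downhill half and of 51% in the other half: in this class the bonds have come less far at the saddle points of the more downhill steps; this step is of the more downhill half. Beside two other classes computed alike, from the most downhill on, each with its median reaction energy and the median of how far the bonds have come at its saddle points: this step's own class, 74 steps: -53.6 kcal/mol, 48%; 2,118 steps of the kind a Claisen-type [3,3]-sigmatropic rearrangement of an allyl vinyl or allyl aryl ether, sulfide or amine: -16.3 kcal/mol, 44%; 52 steps of the kind a 1,3-borotropic shift of an allylboron compound: +5.4 kcal/mol, 54%. A next step of this step's class has 10 points to allow for around the class's median: eight of ten or more of its steps keep within that; less far the more downhill that next step is.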